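Two bonds change as drawn in `C/N=C(\N)[CH:3]=[O:5]>>C/N=C(\N)[C-:3]=[OH+:5]`. The molecule is an amidine bearing an aldehyde group: a methyl-substituted imine nitrogen, an amino group and the formyl carbon all sit on one central carbon. The aldehyde hydrogen leaves its carbon for the neighbouring oxygen: C3-H3 breaks and O5-H3 forms. The product is drawn with a formal negative charge on carbon and a formal positive charge on a protonated oxygen. The reacting atoms form a ring of three at the transition state.

Bond by bond, the Wiberg order (IAO basis, at B3LYP-D3(BJ)/def2-SVP) at the reactant end of the path, then at the transition state, then at the product end: O5-H3 0.07, 0.37, 0.83; C3-H3 0.90, 0.48, 0.00; C3-O5 1.89, 1.68, 1.39.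

O5-H3 is the new bond from the carbonyl oxygen to the travelling hydrogen, and in the computed saddle point the transition state has a single imaginary frequency of 1985i cm-1; of the stretching of the two forming and breaking bonds in that mode O5-H3 makes up the largest share, 65%.

Atom by atom, the IAO charge, at B3LYP-D3(BJ)/def2-SVP, in e at the reactant end of the path, the transition state, the product end: C3 0.25, 0.02, -0.05; H3 0.11, 0.38, 0.39; O5 -0.38, -0.45, -0.38.

C3 is the formyl carbon, joined to the amidine carbon on one side and to the oxygen on the other, and the largest shift toward negative charge among the named atoms on the way to the transition state is C3's: 0.23 e. H3 is the aldehyde hydrogen, the one atom of the molecule that changes its neighbour, and among the named atoms H3 has become more positive by 0.27 e on the way to the transition state, more than any other. Most of the shift in charge on the named atoms is done by the transition state.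

Added up over the changing bonds that end at one atom, the Wiberg orders at the reactant end of the path, at the transition state and at the product end come to: C3 (C3-H3 and C3-O5): 2.79, 2.16, 1.39, at the transition state neither lowest nor highest by as much as 0.10; H3 (O5-H3 and C3-H3): 0.97, 0.85, 0.83, at the transition state neither lowest nor highest by as much as 0.10.

For the passage of H3 from the formyl carbon to the oxygen the calculation gives a barrier in electronic energy above the minimum at the reactant end of the path at ωB97M-V/def2-TZVP//B3LYP-D3(BJ)/def2-SVP in the gas phase that comes to 86.7 kcal/mol.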